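I start from the ring of five reacting atoms at the saddle point of this step: `C1CC1[N+:2](=[CH2:1])[O-:4].CCOC(=O)C[C:6]#[CH:8]>>CCOC(=O)C[C:6]1=[CH:8][CH2:1][N:2](C2CC2)[O:4]1`. As drawn, from left to right, this step is a 1,3-dipolar cycloaddition of a nitrone to an alkyne.

I read the left side. C1 is the methylene end of the nitrone. N2 carries the cyclopropyl group and the positive charge. O4 carries the negative charge. C6 and C8 are the two alkyne carbons. C8 bears a hydrogen, and C6 bears the chain with the ester group.

Now the right side. C1-C8 forms. O4-C6 forms. C1-N2 drops to a single bond. C8-C6 is drawn triple on the left and double on the right.

I have one set of geometries: the saddle point and the minima on both sides, optimised at B3LYP-D3(BJ)/def2-SVP. Every other level here is a single point on that set. Three questions are open. How high is the barrier at the level of the geometries? What does each other level give? How far does each stand from the level of the geometries?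

What follows is electronic energy at B3LYP-D3(BJ)/def2-SVP in the gas phase, with each barrier counted from the separated molecules, wherever nothing else is named. My starting figure is a barrier of 4.8 kcal/mol above the separated molecules, in electronic energy at B3LYP-D3(BJ)/def2-SVP in the gas phase.

Now the single points. I begin with the functional I already have, on the other basis set, and get a barrier of 10.3 kcal/mol above the separated molecules, in electronic energy at B3LYP-D3(BJ)/def2-TZVP//B3LYP-D3(BJ)/def2-SVP in the gas phase. I turn to the second functional. Its first single point gives a barrier of 8.1 kcal/mol above the separated molecules, in electronic energy at M06-2X/6-31G(d)//B3LYP-D3(BJ)/def2-SVP in the gas phase. Its second single point gives a barrier of 12.7 kcal/mol above the separated molecules, in electronic energy at M06-2X/def2-TZVP//B3LYP-D3(BJ)/def2-SVP in the gas phase.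

What about the two ends of the step? I begin again at the level of the geometries, with a reaction energy of -53.3 kcal/mol between the separate, relaxed molecules of the two sides, in electronic energy at B3LYP-D3(BJ)/def2-SVP in the gas phase. The same order of levels brings a reaction energy of -46.5 kcal/mol between the separate, relaxed molecules of the two sides, in electronic energy at B3LYP-D3(BJ)/def2-TZVP//B3LYP-D3(BJ)/def2-SVP in the gas phase. Then comes a reaction energy of -58.9 kcal/mol between the separate, relaxed molecules of the two sides, in electronic energy at M06-2X/6-31G(d)//B3LYP-D3(BJ)/def2-SVP in the gas phase. The list closes with a reaction energy of -51.1 kcal/mol between the separate, relaxed molecules of the two sides, in electronic energy at M06-2X/def2-TZVP//B3LYP-D3(BJ)/def2-SVP in the gas phase.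

I return to the barrier and take the shifts in the same order. Set against B3LYP-D3(BJ)/def2-SVP, B3LYP-D3(BJ)/def2-TZVP//B3LYP-D3(BJ)/def2-SVP raises the barrier, counted from the separated molecules, by 5.5 kcal/mol; both barriers are in electronic energy in the gas phase. On to the second functional. Set against B3LYP-D3(BJ)/def2-SVP, M06-2X/6-31G(d)//B3LYP-D3(BJ)/def2-SVP raises the barrier, counted from the separated molecules, by 3.3 kcal/mol; both barriers are in electronic energy in the gas phase. One single point remains. Set against B3LYP-D3(BJ)/def2-SVP, M06-2X/def2-TZVP//B3LYP-D3(BJ)/def2-SVP raises the barrier, counted from the separated molecules, by 7.9 kcal/mol; both barriers are in electronic energy in the gas phase.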